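Let us begin with what the forecaster could see: the structures, the bonds that change, the level and the medium. It could see no number of the calculation. We write the step on the board: `FC(F)C[C:8]#[CH:4].C[BH:7]C>>C[B:7](C)[C:8](CC(F)F)=[CH2:4]`. The step drawn here, read from left to right, is a hydroboration of an alkyne by a free monomeric borane, boron and hydrogen adding to one side over four centres. Partner A is `[CH:4]#[C:8]CC(F)F`, which bears C4 and C8, and partner B is `C[BH:7]C`, which bears H7 and B7. Reading the drawing, C8 is the inner alkyne carbon, joined to the methylene that leads to the carbon with two fluorines, and C4 is the terminal one. Two methyl groups stay on B7 throughout. In the same step C8-B7 forms, C4-H7 forms and B7-H7 breaks, so H7 ends on C4 and B7 ends on C8.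

Now we stand on the forecaster's side of the board. The forecaster reasoned that the empty orbital on boron would accept density from the triple bond. It reasoned that the contact between boron and carbon would develop ahead of the hydrogen transfer. It pictured an early transition state, with the bond from boron to hydrogen only slightly stretched and the forming bond from carbon to hydrogen still long. The forecaster argued that the fluorinated chain would weaken the alkyne as a donor toward boron. It expected boron on the substituted carbon to cost extra. It expected the strong release of energy to hold the barrier in check. From all this it guessed one value for the barrier and one length for each of the two bonds to H7.

We turn to the calculation, and the first question is how high the saddle point stands. To answer in numbers, what follows is electronic energy at ωB97M-V/def2-TZVP on geometries from B3LYP-D3(BJ)/def2-SVP in the gas phase wherever nothing else is named, with each barrier counted from the separated molecules. With the saddle point and the minima on both sides kept as optimised at B3LYP-D3(BJ)/def2-SVP, the barrier in electronic energy above the separated molecules in the gas phase comes to 2.5 kcal/mol at M06-2X/6-311+G(d,p), 2.7 kcal/mol at ωB97X-D/6-311+G(d,p) and 2.2 kcal/mol at ωB97M-V/def2-TZVP. The blind forecast of 9.0 kcal/mol for the barrier in electronic energy above the separated molecules at ωB97M-V/def2-TZVP//B3LYP-D3(BJ)/def2-SVP in the gas phase came out 6.8 kcal/mol too high. Over the step as drawn we have a reaction energy in electronic energy between the separate, relaxed molecules of the two sides at ωB97M-V/def2-TZVP//B3LYP-D3(BJ)/def2-SVP in the gas phase that comes to -50.6 kcal/mol.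

What does it cost the two molecules to reach that saddle point? The electronic distortion energy of partner B at B3LYP-D3(BJ)/def2-SVP in the gas phase, 18.0 kcal/mol, is larger than that of partner A, 5.6 kcal/mol. Against that stands an electronic interaction energy of -22.9 kcal/mol between the two distorted partners at the transition state at B3LYP-D3(BJ)/def2-SVP in the gas phase. On the orbitals of the pair, the gap from the HOMO of partner B to the LUMO of partner A at B3LYP-D3(BJ)/def2-SVP, 9.0 eV, is larger than the gap from the HOMO of partner A to the LUMO of partner B at B3LYP-D3(BJ)/def2-SVP, 7.0 eV.

Next we look at the geometry. For the bond forming to boron, the optimised structure has C8-B7 at 1.81 Å at the transition state, and the product has C8-B7 at 1.58 Å at the product end of the path. The bond that breaks begins with B7-H7 at 1.21 Å at the reactant end of the path, and the saddle point has B7-H7 at 1.24 Å at the transition state. For that same bond, the forecast of 1.33 Å for B7-H7 came out 0.09 Å too long, which counts as a hit. The new bond to the terminal carbon ends with C4-H7 at 1.09 Å at the product end of the path, and the saddle point has C4-H7 at 1.87 Å at the transition state. The forecast of 1.62 Å for C4-H7 came out 0.25 Å too short.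

How far has the electronic structure moved by then? We need one convention on the board: by bond order is meant the Wiberg bond order in the IAO basis, by charge the IAO charge, at B3LYP-D3(BJ)/def2-SVP. Boron carries 0.21 e on B7 at the reactant end of the path and then 0.03 e on B7 at the transition state. At the saddle point we count C8-B7 with a bond order of 0.50, C4-H7 with a bond order of 0.11 and B7-H7 with a bond order of 0.77. C8-B7 has covered 47% of the way to its product bond order. C4-H7 has covered 12% of the way to its product bond order. B7-H7 has covered 20% of the way to its product bond order. On average the three forming and breaking bonds stand at 26% of their change in bond order. On the look of the saddle point as a whole, the blind forecast that the transition state would be early holds: this is an early transition state.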